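`C1CC[S:5]CC1.C[S+:8](C)[CH3:1]`

Right, look at the board with me. The first partner is a saturated ring of six atoms, five carbons and one sulfur. That sulfur is S5: it carries no charge, and a methylene group stands on each side of it. The second partner is a cation with a sulfur at its centre. This sulfur is S8, which bears a formal positive charge and three methyl groups. One of those methyl groups is labelled C1; the other two carry no label.

Here is the whole reaction as drawn: `C1CC[S:5]CC1.C[S+:8](C)[CH3:1]>>C1CC[S+:5]([CH3:1])CC1.C[S:8]C`. As drawn, from left to right, this step is a bimolecular transfer of an alkyl group from an onium salt to a sulfide.

Now read the right-hand side. S5 carries the methyl group C1 and the positive charge, still inside its ring, and S8 is left with two methyl groups and no charge. So one bond must form and one must break: S5-C1 forms, and C1-S8 breaks. Both of these bonds belong to the same carbon, C1. The bonds of the ring stay as drawn on both sides of the arrow.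

We will follow this step from the reactant end to the product end. The path runs in one stage. You need two conventions to read the numbers. The setting, unless another is named: electronic energy, B3LYP-D3(BJ)/ma-def2-SVP (with p functions on hydrogen), a conductor-like polarizable continuum model of acetonitrile, with a barrier measured from the complex of the two partners; the geometries were optimised in that medium too. By bond order is meant the Wiberg bond order in the IAO basis, by charge the IAO charge. Places on the path come as a per cent of the stretch in which the bonds change, and you should remember that this stretch is only part of the whole path.

Keep your eye on C1 and its two bonds, S5-C1 and C1-S8. Once 27% of the stretch of the path in which the bonds change lies behind, the electronic energy at B3LYP-D3(BJ)/ma-def2-SVP (with p functions on hydrogen) in a conductor-like polarizable continuum model of acetonitrile has come to 17.9 kcal/mol above the complex of the two partners; S5-C1 measures 2.61 Å (bond order 0.20), C1-S8 measures 2.15 Å (0.72).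

Where does the transition state lie? 49% of the stretch of the path in which the bonds change lies before the transition state. How far have the bond changes come there? Judged by how far the bond changes have come at the transition state, 50% on average (under 40% early, over 60% late), the transition state is central; the per cent of the stretch says where it lies on the way, which is another measure. And how high is it? The calculation gives a barrier of 22.6 kcal/mol at B3LYP-D3(BJ)/ma-def2-SVP (with p functions on hydrogen) in a conductor-like polarizable continuum model of acetonitrile, in electronic energy, above the complex of the two partners. Beside that stands a barrier of 28.9 kcal/mol at ωB97M-V/def2-TZVP//B3LYP-D3(BJ)/ma-def2-SVP (with p functions on hydrogen) in a conductor-like polarizable continuum model of acetonitrile, in electronic energy, above the complex of the two partners.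

Now stay with S5-C1 and C1-S8 on the other side of the transition state. Once 96% of the stretch of the path in which the bonds change lies behind, the electronic energy at B3LYP-D3(BJ)/ma-def2-SVP (with p functions on hydrogen) in a conductor-like polarizable continuum model of acetonitrile has come to 7.5 kcal/mol above the complex of the two partners; S5-C1 measures 1.93 Å (bond order 0.91), C1-S8 measures 2.83 Å (0.06). The path goes on beyond the point at 96% of that stretch: the energy there is still 8.3 kcal/mol above the minimum at the product end of the path. For the whole step the computed result is a reaction energy of -0.8 kcal/mol at B3LYP-D3(BJ)/ma-def2-SVP (with p functions on hydrogen) in a conductor-like polarizable continuum model of acetonitrile, in electronic energy, between the minima at the two ends of the path.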